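`CO[C:1](=O)[CH-:8][N+:3](C)(C)[CH2:2][C:6](C(F)(F)F)=[CH2:4]`

C4-C8 has to be made and C2-N3 has to be broken in `CO[C:1](=O)[CH-:8][N+:3](C)(C)[CH2:2][C:6](C(F)(F)F)=[CH2:4]>>CO[C:1](=O)[C@@H:8]([CH2:4][C:6](C(F)(F)F)=[CH2:2])[N:3](C)C`. The step drawn here, read from left to right, is a [2,3]-sigmatropic rearrangement of an allylic sulfonium or ammonium ylide. What is the reactant `[CH2:4]=[C:6]([CH2:2][N+:3](C)(C)[CH-:8][C:1](=O)OC)C(F)(F)F`? It is a neutral molecule that carries two formal charges: the plus stands on N3 and the minus on C8, the carbon bonded to it. What does C8 bear? One hydrogen, N3 and C1, the carbonyl carbon of a methyl ester. N3 bears two methyl groups, C8 and the methylene carbon C2. From C2 the chain runs on to C6, which carries a trifluoromethyl group and a double bond to the terminal methylene carbon C4. Which atoms have to meet? C8 and C4, the two ends of the chain that runs C8, N3, C2, C6, C4. And what is new in the product `[CH2:2]=[C:6]([CH2:4][C@H:8]([C:1](=O)OC)[N:3](C)C)C(F)(F)F`? It has no formal charges. C6-C2 rises to a double bond, with C2 now the terminal methylene, and C4-C6 drops to a single bond. C4 is now a methylene link between C6 and C8. C8 is now a stereocentre, bearing hydrogen, the ester group, C4 and N3, and N3 is the neutral nitrogen of a tertiary amine with its two methyl groups. Electronic energies in the gas phase, barriers from the reactant at its lowest located minimum; both levels on geometries from B3LYP-D3(BJ)/def2-SVP. 8.4 kcal/mol at B3LYP-D3(BJ)/def2-SVP, 13.2 kcal/mol at ωB97M-V/def2-TZVP: this step's barrier moves by +4.8 kcal/mol between the two. The median move among 67 steps of its class computed alike is +6.1 kcal/mol; eight of ten moves range from +4.2 kcal/mol to +8.8 kcal/mol: this step lies inside that span. The ωB97M-V/def2-TZVP barrier of a next step computed alike is estimated from its B3LYP-D3(BJ)/def2-SVP barrier by adding the class's median, and 2.7 kcal/mol is the allowance: for eight of ten or more of the counted steps the allowance was enough. Before anything is added, this step's two barriers stand 4.8 kcal/mol apart; the sum with the median, 14.5 kcal/mol, is 1.3 kcal/mol off, within the allowance. The 67 steps counted include this step.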